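Two bonds concern us in `C[Si](C)(C)O/[C:9](=[CH:6]/[O:4][C:8](C)=O)[C:5](C)=[O:2]>>C[Si](C)(C)O/[C:9]([CH:6]=[O:4])=[C:5](\C)[O:2][C:8](C)=O`: O2-C8 forms and O4-C8 breaks. Let us read the left side slowly, atom by atom. C8 is the carbonyl carbon of the acyl group, and it is bonded to O4. O4 is bonded to C6, and C6 is double-bonded to C9. C9 carries the trimethylsilyloxy group and is joined to C5, and C5 carries a methyl group and the carbonyl oxygen O2. The acyl group therefore has to travel along this chain, from the oxygen at one end to the oxygen at the other.

The step drawn here, read from left to right, is a 1,5-shift of an acyl group between the two oxygens of an enol ester of a 1,3-dicarbonyl compound.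

The drawing on the right asks for a reshuffling of the chain as well. C6-O4 rises to a double bond, and C5-C9 rises to a double bond. O2-C5 drops to a single bond, and C9-C6 drops to a single bond. The trimethylsilyloxy group stays on C9, and the methyl group stays on C5.

We now need a saddle point between these two structures and the minima on both sides. All of these geometries are optimised at B3LYP-D3(BJ)/def2-SVP, in the gas phase, and every other level on our board is a single point on those geometries. Our convention for the board: energies are given in electronic energy at B3LYP-D3(BJ)/def2-SVP in the gas phase, unless something else is named, and a barrier is counted from the reactant at its lowest located minimum.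

Two questions are open. How high is the barrier for carrying the acyl group across, and what is the energy between the two sides? And how far do those two numbers differ from one level to the next?

For the acyl transfer, the calculation gives a barrier of 18.6 kcal/mol in electronic energy above the reactant at its lowest located minimum at B3LYP-D3(BJ)/def2-SVP in the gas phase. The two sides of the step are separated by a reaction energy of 1.1 kcal/mol in electronic energy between the separate, relaxed molecules of the two sides at B3LYP-D3(BJ)/def2-SVP in the gas phase.

Now we take the other levels, one name after another. The nearest name is B3LYP/def2-SVP, the same level without its dispersion term. What do we read there? We find a barrier of 21.3 kcal/mol in electronic energy above the reactant at its lowest located minimum at B3LYP/def2-SVP//B3LYP-D3(BJ)/def2-SVP in the gas phase. Beside it we write a reaction energy of 1.6 kcal/mol in electronic energy between the separate, relaxed molecules of the two sides at B3LYP/def2-SVP//B3LYP-D3(BJ)/def2-SVP in the gas phase. At B3LYP-D3(BJ)/def2-SVP, in electronic energy, the D3(BJ) dispersion term lowers the barrier, counted from the reactant at its lowest located minimum, by 2.7 kcal/mol.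

What happens when we change the functional and keep the basis set? The next name on the board is PBE0-D3(BJ)/def2-SVP. Here the calculation has a barrier of 18.8 kcal/mol in electronic energy above the reactant at its lowest located minimum at PBE0-D3(BJ)/def2-SVP//B3LYP-D3(BJ)/def2-SVP in the gas phase. The two sides now stand at a reaction energy of 1.1 kcal/mol in electronic energy between the separate, relaxed molecules of the two sides at PBE0-D3(BJ)/def2-SVP//B3LYP-D3(BJ)/def2-SVP in the gas phase. In electronic energy in the gas phase, the change from B3LYP-D3(BJ)/def2-SVP to PBE0-D3(BJ)/def2-SVP//B3LYP-D3(BJ)/def2-SVP moves the barrier, counted from the reactant at its lowest located minimum, by 0.2 kcal/mol, which counts as about the same.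

And when the functional and the basis set both change? The final name on the board is M06-2X/6-31G(d). We write down a barrier of 21.5 kcal/mol in electronic energy above the reactant at its lowest located minimum at M06-2X/6-31G(d)//B3LYP-D3(BJ)/def2-SVP in the gas phase. Next to it goes a reaction energy of 1.4 kcal/mol in electronic energy between the separate, relaxed molecules of the two sides at M06-2X/6-31G(d)//B3LYP-D3(BJ)/def2-SVP in the gas phase. In electronic energy in the gas phase, the change from B3LYP-D3(BJ)/def2-SVP to M06-2X/6-31G(d)//B3LYP-D3(BJ)/def2-SVP raises the barrier, counted from the reactant at its lowest located minimum, by 2.9 kcal/mol.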